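Which bonds change in the step `[CH2:4]=[N+:8]=[N-:9].CC(=O)N[C:3](C)=[CH2:7]>>CC(=O)N[C@:3]1(C)[N:9]=[N:8][CH2:4][CH2:7]1`, and how high is its barrier? On C3 sit a methyl group and the nitrogen of an acetamide group, and C3 is double-bonded to C7, a methylene end with two hydrogens and no other group. The amide nitrogen carries one hydrogen and the acetyl group. In the diazo compound, C4 is a methylene carbon with two hydrogens, double-bonded to N8. N8 bears a formal plus charge and is double-bonded to N9, which bears a formal minus charge and stands at the end of the chain. The chain C4, N8, N9 has two ends, C4 and N9, and the alkene has two carbons, C3 and C7. The drawings allow two pairings of these atoms, and the product as drawn shows which one applies here: C4 is bonded to C7, and N9 is bonded to C3. The ring of the product has five atoms, running C3, N9, N8, C4, C7, with a double bond between the two nitrogens and no formal charges. C3 ends up with four different neighbours: the methyl group, the amide nitrogen, N9 and C7. The acetamide and methyl groups stay on C3 throughout. At the saddle point of this step, the reacting atoms form a ring of five atoms.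

Each number in a solvent rests on single points at the gas-phase geometries, in electronic energy at B3LYP-D3(BJ)/def2-SVP, and is set against the gas phase; the barrier is counted from the complex of the two partners; up to 0.5 kcal/mol counts as about the same. For this ring closure the calculation finds a barrier of 20.1 kcal/mol in the gas phase. With the conductor-like model, acetonitrile raises the barrier by 0.6 kcal/mol; toluene raises it by 0.3 kcal/mol: the second counts as about the same as in the gas phase. With SMD, acetonitrile raises the barrier by 0.5 kcal/mol; toluene leaves it unchanged to the tenth of a kcal/mol: both count as about the same as in the gas phase. Which of the two continuum models is used, the conductor-like one or SMD, moves the barrier by no more than 0.5 kcal/mol for either solvent. Charges are IAO charges. The labelled atoms are C3, the alkene carbon bearing the amide nitrogen and the methyl group, its methylene partner C7, the diazo carbon C4, the central nitrogen N8 and the terminal nitrogen N9: C4-C7 forms, N9-C3 forms, C4-N8 drops to a single bond, C7-C3 drops to a single bond, and N8-N9 is drawn double on both sides. The labelled atoms bear 0.37 e less charge, whatever its sign, at the transition state than at the reactant end of the path. Take 100 steps computed alike whose labelled atoms bear over 0.10 e less charge, signs aside, at the transition state: acetonitrile in the conductor-like model lowers the barrier in 31 of them, leaves it about the same in 36 and raises it in 33; this step is among the 33 with the higher barrier; in SMD acetonitrile leaves this step's barrier about the same.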